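I start with the drawing: `[N-:8]=[N+:2]=[O:7].COB(OC)[CH:1]=[CH2:6]>>COB(OC)[C@@H:1]1[O:7][N:2]=[N:8][CH2:6]1`. C1 is the alkene carbon that carries boron, and that boron bears two methoxy groups. C6, its neighbour, is a methylene end with only hydrogens on it. In the other molecule, N2 is the central nitrogen with the formal plus charge. N8 is the terminal nitrogen with the formal minus charge, and O7 is the terminal oxygen.

The labels fix the pairing. O7 goes to C1, the carbon with the boron group, and N8 goes to the methylene end C6. Two bonds form, O7-C1 and N8-C6. C1-C6 drops to a single bond. O7-N2 drops to a single bond too. The boron group stays on C1, and the drawn product is a ring of C1, O7, N2, N8 and C6. At the saddle point the reacting atoms form a ring of five atoms.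

As drawn, from left to right, this step is a 1,3-dipolar cycloaddition of nitrous oxide to an alkene.

How high is the barrier? How far does that number differ from level to level? And where does the product lie against the two separate molecules?

I fix the structures now. The saddle point and the minima on both sides were optimised at B3LYP-D3(BJ)/def2-SVP, the geometry's own level, and every other level I use is a single point on those geometries. For the energies, the level is B3LYP-D3(BJ)/def2-SVP in the gas phase, the energies are given in electronic energy and a barrier is counted from the separated molecules, unless something else is named.

I take the shifts before any barrier. Two of the other levels share a basis set, and I take those two in a row. With B3LYP-D3(BJ)/def2-SVP as the reference, B3LYP/6-31G(d)//B3LYP-D3(BJ)/def2-SVP gives a barrier, counted from the separated molecules, that is 2.3 kcal/mol higher, in electronic energy in the gas phase. Now the second of that pair: with B3LYP-D3(BJ)/def2-SVP as the reference, M06-2X/6-31G(d)//B3LYP-D3(BJ)/def2-SVP gives a barrier, counted from the separated molecules, that is 2.8 kcal/mol higher, in electronic energy in the gas phase. One level remains, with its own functional, and with B3LYP-D3(BJ)/def2-SVP as the reference, ωB97X-D/def2-SVP//B3LYP-D3(BJ)/def2-SVP gives a barrier, counted from the separated molecules, that is 4.6 kcal/mol higher, in electronic energy in the gas phase.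

With the shifts settled, I want the barriers themselves, in the same order of levels. Level after level on the same structures (the saddle point and the minima on both sides, from B3LYP-D3(BJ)/def2-SVP), the barrier in electronic energy above the separated molecules in the gas phase reads 20.1 kcal/mol at B3LYP-D3(BJ)/def2-SVP, 22.4 kcal/mol at B3LYP/6-31G(d), 22.9 kcal/mol at M06-2X/6-31G(d) and 24.7 kcal/mol at ωB97X-D/def2-SVP.

Now I turn to the other end of the path, again one level at a time. I begin with a reaction energy that comes to -6.6 kcal/mol in electronic energy between the separate, relaxed molecules of the two sides at B3LYP-D3(BJ)/def2-SVP in the gas phase. Next comes a reaction energy that comes to -7.5 kcal/mol in electronic energy between the separate, relaxed molecules of the two sides at B3LYP/6-31G(d)//B3LYP-D3(BJ)/def2-SVP in the gas phase. The pair's second member brings a reaction energy that comes to -16.5 kcal/mol in electronic energy between the separate, relaxed molecules of the two sides at M06-2X/6-31G(d)//B3LYP-D3(BJ)/def2-SVP in the gas phase. I close the list with a reaction energy that comes to -10.3 kcal/mol in electronic energy between the separate, relaxed molecules of the two sides at ωB97X-D/def2-SVP//B3LYP-D3(BJ)/def2-SVP in the gas phase.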